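The case is best approached from the substituents in `C=C/[CH:6]=[N+:4](/C)[O-:7].C[C:5]#[C:2]c1ccco1>>C=C[C@@H:6]1[N:4](C)[O:7][C:2](c2ccco2)=[C:5]1C`. C6 of the nitrone carries a vinyl group and a hydrogen, and N4 carries a methyl group, while O7 bears no further group. On the alkyne, C5 bears a methyl group and C2 a furan ring. The step drawn here, read from left to right, is a 1,3-dipolar cycloaddition of a nitrone to an alkyne. Two bonds form, C6-C5 and O7-C2, and the atoms C6, N4, O7, C2 and C5 make up a ring of five atoms in the product. C6-N4 drops to a single bond, and C5-C2, drawn triple in the alkyne, is drawn double in the product.

The forecaster reasoned that the vinyl group on C6 should extend the conjugation of the dipole and ease the addition somewhat. It thought an alkyne would be a less reactive partner than an electron-poor alkene. The forecaster expected the methyl and furan substituents to hinder the approach further. It expected the alkyne to give up some conjugation on reaching the transition state. For the overall change the forecaster reasoned that trading a triple bond and the nitrone pi system for two new bonds and a ring double bond should release energy. It expected part of that gain to be offset by the lost conjugation between vinyl group and nitrone and by the carbon-oxygen and nitrogen-oxygen bonds of the ring, mistakenly taking both bonds to be weak when only the nitrogen-oxygen bond is.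

Both expectations can now be set against numbers. The setting, unless another is named: electronic energy, ωB97M-V/def2-TZVP//B3LYP-D3(BJ)/def2-SVP, the gas phase, with a barrier measured from the separated molecules. For the addition the calculation finds a barrier that comes to 16.3 kcal/mol in electronic energy above the separated molecules at ωB97M-V/def2-TZVP//B3LYP-D3(BJ)/def2-SVP in the gas phase. The blind forecast of 17.0 kcal/mol for the barrier in electronic energy above the separated molecules at ωB97M-V/def2-TZVP//B3LYP-D3(BJ)/def2-SVP in the gas phase lies 0.7 kcal/mol over the calculated value and counts as a hit.

A second starting point is the complex that the two partners form. From this minimum the calculation reports a barrier that comes to 21.2 kcal/mol in electronic energy above the complex of the two partners at ωB97M-V/def2-TZVP//B3LYP-D3(BJ)/def2-SVP in the gas phase. Counted from the complex of the two partners the barrier in electronic energy at B3LYP-D3(BJ)/def2-SVP in the gas phase is 7.4 kcal/mol higher than counted from the separated molecules. One caution: in a basis of this size each partner borrows the other's basis functions once the two are close, which lowers the complex and the transition state by a few kcal/mol against the separated molecules (basis-set superposition).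

The next question concerns the method applied to the structures, which stay fixed. One set of structures, the saddle point and the minima on both sides as optimised at B3LYP-D3(BJ)/def2-SVP, gives a barrier in electronic energy above the separated molecules in the gas phase of 12.6 kcal/mol at B3LYP-D3(BJ)/def2-SVP, 11.7 kcal/mol at B3LYP-D3(BJ)/6-31G(d), 16.6 kcal/mol at M06-2X/6-311+G(d,p) and 16.3 kcal/mol at ωB97M-V/def2-TZVP. Two of these values can be set against the value from the method that produced the geometries. From B3LYP-D3(BJ)/def2-SVP to B3LYP-D3(BJ)/6-31G(d)//B3LYP-D3(BJ)/def2-SVP the barrier, counted from the separated molecules, moves by 0.9 kcal/mol: the two values count as about the same; both barriers are in electronic energy in the gas phase. In the second comparison, from B3LYP-D3(BJ)/def2-SVP to M06-2X/6-311+G(d,p)//B3LYP-D3(BJ)/def2-SVP the barrier, counted from the separated molecules, rises by 4.0 kcal/mol; both barriers are in electronic energy in the gas phase.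

The step ends at the ring product. The path closes with a -38.4 kcal/mol reaction energy in electronic energy between the minima at the two ends of the path at ωB97M-V/def2-TZVP//B3LYP-D3(BJ)/def2-SVP in the gas phase. The same path also shows a -31.1 kcal/mol reaction energy in electronic energy between the minima at the two ends of the path at B3LYP-D3(BJ)/def2-SVP in the gas phase. The two sides stand apart by a -44.4 kcal/mol reaction energy in electronic energy between the separate, relaxed molecules of the two sides at ωB97M-V/def2-TZVP//B3LYP-D3(BJ)/def2-SVP in the gas phase. The blind forecast of -41.0 kcal/mol for the reaction energy in electronic energy between the separate, relaxed molecules of the two sides at ωB97M-V/def2-TZVP//B3LYP-D3(BJ)/def2-SVP in the gas phase lies 3.4 kcal/mol over the calculated value.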